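Student: I can join these two molecules two ways round on paper, and I get two different rings; which one does the calculation give me?

Tutor: Let me sharpen that into one question: does anything at the transition states separate the two ways of joining them? Take it slowly, and begin with the structures. One molecule is `[CH:3]#[N+:2][CH2-:8]`, a three-atom chain. C3 at one end carries one hydrogen, N2 in the middle has the positive charge, and C8 at the other end has two hydrogens and the negative charge. The other molecule is `CCC[C:6]#[C:5]C`, an alkyne in which C5 carries a methyl group and C6 a propyl group. Each end of the chain can bond to an alkyne carbon, and a ring closes. The two alkyne carbons carry different groups, and that gives your fork.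

Path 2 is drawn as `[CH:3]#[N+:2][CH2-:8].CCC[C:6]#[C:5]C>>CCC[C:6]1=[C:5](C)[CH2:8][N:2]=[CH:3]1`. Here C3-C6 forms and C8-C5 forms, giving `CCCC1=C(C)CN=C1`. Path 1 is drawn as `[CH:3]#[N+:2][CH2-:8].CCC[C:6]#[C:5]C>>CCC[C:6]1=[C:5](C)[CH:3]=[N:2][CH2:8]1`. Here C3-C5 forms and C8-C6 forms, giving `CCC[C:6]1=[C:5](C)[CH:3]=[N:2][CH2:8]1`. Two bonds form on each path, and each product holds a five-membered ring. The alkyne triple bond and the N2-C3 triple bond are drawn as the ring double bonds of each product, and the two charges of the chain are gone. The products differ in the bonds of the ring: in the product of path 2, the carbon with the methyl group is bonded to C8, and in the product of path 1 it is bonded to C3.

That leaves several open questions. How far have the new bonds come at each transition state? How high is each barrier? Does one new bond run in front of the other?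

We follow each path through its forming bonds, and by bond order is meant the Wiberg bond order in the IAO basis, at B3LYP-D3(BJ)/def2-SVP. Take path 2 now. C3-C6 has covered 20% of the way to its product bond order at the transition state of path 2, and C8-C5 has covered 21% of the way to its product bond order. Turn to path 1, where each end of the chain bonds to the other alkyne carbon. C3-C5 has covered 19% of the way to its product bond order at the transition state of path 1, and C8-C6 has covered 21% of the way to its product bond order.

Now for the heights, with one convention to keep in mind: energies are given in electronic energy at ωB97M-V/def2-TZVP//B3LYP-D3(BJ)/def2-SVP in the gas phase, unless something else is named, and a barrier is counted from the separated molecules. Set side by side, the barrier in electronic energy above the separated molecules at ωB97M-V/def2-TZVP//B3LYP-D3(BJ)/def2-SVP in the gas phase on path 2, 12.3 kcal/mol, and that on path 1, 12.2 kcal/mol, are about the same. How wide is the gap between them? The barrier in electronic energy above the separated molecules at ωB97M-V/def2-TZVP//B3LYP-D3(BJ)/def2-SVP in the gas phase of path 1 and that of path 2 lie 0.1 kcal/mol apart, which counts as about the same. For your question about the two rings, path 1 and path 2 lie too close to name a winner.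

Next, look inside each transition state. Does one new bond run in front of the other on path 2? At the transition state of path 2, C8-C5 and C3-C6 are about equally far along. Path 1 gets the same question, and at the transition state of path 1, C8-C6 and C3-C5 are about equally far along. Where along the way do these structures stand? The transition state is early in both paths. Comparing the two transition states directly, the two paths are about the same in the mean share of their change in bond order that the two forming bonds have made and the synchronicity, all at the transition state. What differs between the paths is the pairing of atoms: C3 bonds to C6 on path 2 and to C5 on path 1.

And what of the products themselves? The reaction energy in electronic energy between the separate, relaxed molecules of the two sides at ωB97M-V/def2-TZVP//B3LYP-D3(BJ)/def2-SVP in the gas phase on path 2, -93.2 kcal/mol, and that on path 1, -93.1 kcal/mol, are about the same. One further pair of barriers remains: the barrier in electronic energy above the separated molecules at B3LYP-D3(BJ)/def2-SVP in the gas phase on path 2, 10.1 kcal/mol, and that on path 1, 10.0 kcal/mol, are about the same.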